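`O=[N+]([O-])c1ccc([C:3]2=[CH:8][C@@:7]3(Cl)[C:4](=O)[O:2][C@@H:11]2[CH:5]=[CH:6]3)cc1`

Bonds to be made and broken, straight off the drawing: C7-C4 and C11-O2 are the ones at stake in `O=[N+]([O-])c1ccc([C:3]2=[CH:8][C@@:7]3(Cl)[C:4](=O)[O:2][C@@H:11]2[CH:5]=[CH:6]3)cc1>>O=[C:4]=[O:2].O=[N+]([O-])c1ccc(-[c:3]2[cH:11][cH:5][cH:6][c:7](Cl)[cH:8]2)cc1`. The step drawn here, read from left to right, is a retro-Diels-Alder loss of carbon dioxide from the bicyclic adduct of a 2-pyrone and an alkyne.

Left side, one molecule. It is a bridged bicycle: a six-membered carbon ring spanned by a two-atom lactone bridge. The bridgeheads are C7 and C11. C7 carries a chlorine and the carbonyl carbon C4; C11 carries a hydrogen and the ring oxygen O2. Besides O2, C4 bears its own carbonyl oxygen. The carbon ring holds two double bonds, C8-C3 and C6-C5. C3 is bonded directly to C11 and carries a benzene ring with a nitro group para to C3. C8, C6 and C5 carry one hydrogen each.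

Right side, two molecules. Carbon dioxide is C4 with its two oxygens, O2 being one of them: C7-C4 and C11-O2 break, no bond forms between atoms that were apart on the left, and O2-C4 rises to a double bond. The other product is a biphenyl, in which C3, C8, C7, C6, C5 and C11 now make up a benzene ring. C7-C6, C7-C8, C5-C11 and C11-C3 each gain double-bond character. C8-C3 and C6-C5, drawn double on the left, are now ring bonds of that benzene ring. In this ring the chlorine on C7 and the nitrophenyl group on C3 stand meta to each other, with C8 between them.

The comparison is of electronic energies in the gas phase; a reaction energy is the difference between the separate, relaxed molecules of the two sides; the two levels differ in how the energy is computed, not in the structures: the geometries are those of B3LYP-D3(BJ)/def2-SVP. This step's reaction energy reads -52.0 kcal/mol at B3LYP-D3(BJ)/def2-SVP and -57.5 kcal/mol at B3LYP-D3(BJ)/def2-TZVP: a shift of -5.5 kcal/mol. Over 367 counted steps of this class, shifts run from -6.1 kcal/mol to -4.8 kcal/mol in eight cases of ten, with a median of -5.2 kcal/mol; this step, one of those counted, lies inside that span. On a further step of the class, take 5.2 kcal/mol off the value at B3LYP-D3(BJ)/def2-SVP, and the result estimates that step's reaction energy at B3LYP-D3(BJ)/def2-TZVP; 0.9 kcal/mol is the margin (how far that span reaches from its median); what the margin covers is the shift's spread among the counted steps, not the error of either level. This step by the rule: -52.0 kcal/mol less 5.2 kcal/mol comes to -57.2 kcal/mol, against -57.5 kcal/mol at B3LYP-D3(BJ)/def2-TZVP; the difference, 0.3 kcal/mol, is inside the margin. On the same geometries the more reliable ωB97M-V/def2-TZVP gives this step a reaction energy of -48.2 kcal/mol.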